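On seeing `[CH3:9][C:5](=O)O` beside `N=[C:7]=[NH:6]`, the forecaster thought of a methyl group that would have to change places. The drawn structures say what must happen: N6-C5 forms, C9-C7 forms, and C9-C5 breaks, giving `[H]/N=[C:7](\[CH3:9])[NH:6][C:5](=O)O`. The reacting atoms C5, C9, C7 and N6 make up a ring of four atoms at the transition state.

What would such a shift cost? The forecaster reasoned that cutting a carbon-carbon single bond to a saturated methyl group should be expensive in itself. It reasoned that the migrating carbon would have to pass through a partly five-coordinate arrangement in a small ring with poor orbital alignment. The forecaster judged that neither molecule would do much to stabilise the travelling methyl group, so the barrier was expected to be very high.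

How would the saddle point look? The forecaster argued that a good nucleophile attacking a carbonyl carbon should bring the nitrogen-carbon bond close to completion there. The bond to the methyl group was expected to be stretched a good deal but still in the course of breaking. The forecaster concluded that the costly cleavage would push the transition state toward the product side, so it should be late.

Now the calculation, and names come before numbers: partner A is `[CH3:9][C:5](=O)O`, which bears C5 and C9, and partner B is `N=[C:7]=[NH:6]`, which bears N6 and C7. On the course of the reaction, the path runs in one stage.

How close has the nitrogen come to the carbonyl carbon? The optimised saddle point has an N6-C5 distance of 1.52 Å at the transition state, and the same pair of atoms ends at an N6-C5 distance of 1.37 Å at the product end of the path. The blind forecast of 1.62 Å for N6-C5 at the transition state came out 0.10 Å too long, which counts as a hit.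

How much has the methyl group let go? This bond starts from a C9-C5 distance of 1.51 Å at the reactant end of the path, and the saddle point shows a C9-C5 distance of 1.91 Å at the transition state. For this bond, the forecast of 2.05 Å for C9-C5 came out 0.14 Å too long, which counts as a hit.

Where does the methyl carbon stand with respect to its new neighbour? The calculation finds a C9-C7 distance of 2.19 Å, against a C9-C7 distance of 1.51 Å at the product end of the path.

Lengths are one measure of a bond, and bond orders are another. Here the bond orders are of Wiberg's kind, in the IAO basis and the charges are IAO charges, at B3LYP-D3(BJ)/def2-SVP. By this measure N6-C5 has covered 67% of the way to its product bond order at the transition state, while C9-C5 has covered 48% of the way to its product bond order. For the third bond, C9-C7 has covered 24% of the way to its product bond order. The bond inside partner B that links the two reacting atoms shows an N6-C7 bond order of 1.47. Charge moves between the molecules as well: partner B has given up 0.32 e of charge at the transition state.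

What does this mean for the place of the saddle point along the path? On average the three forming and breaking bonds stand at 46% of their change in bond order at the transition state. On that question, the blind forecast that the transition state would be late does not hold: the transition state is central.

The energies remain, and they need a convention: barriers are counted from the complex of the two partners; unless something else is named they are given in electronic energy, in the gas phase, at ωB97M-V/def2-TZVP//B3LYP-D3(BJ)/def2-SVP. Between its two ends the path has a -19.8 kcal/mol reaction energy in electronic energy between the minima at the two ends of the path at ωB97M-V/def2-TZVP//B3LYP-D3(BJ)/def2-SVP in the gas phase.

Which molecule pays for reaching the saddle point geometry? In the computed split, the electronic distortion energy of partner A at B3LYP-D3(BJ)/def2-SVP in the gas phase, 61.0 kcal/mol, is larger than that of partner B, 18.5 kcal/mol. Set against these costs is an electronic interaction energy of -6.4 kcal/mol between the two distorted partners at the transition state at B3LYP-D3(BJ)/def2-SVP in the gas phase.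

How high, then, is the climb itself? The answer of the calculation is a barrier in electronic energy above the complex of the two partners at ωB97M-V/def2-TZVP//B3LYP-D3(BJ)/def2-SVP in the gas phase that comes to 83.4 kcal/mol. The blind forecast of 58.0 kcal/mol for the barrier in electronic energy above the complex of the two partners at ωB97M-V/def2-TZVP//B3LYP-D3(BJ)/def2-SVP in the gas phase came out 25.4 kcal/mol too low.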